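The groups on and beside the reacting atoms can be read from the structures as drawn in `[CH:5]#[N+:4][NH-:9].CC(=O)C1=CC(=O)[CH:6]=[CH:8]C1=O>>CC(=O)C1=CC(=O)[C@@H:6]2[CH:5]=[N:4][NH:9][C@@H:8]2C1=O`. In the three-atom partner `[CH:5]#[N+:4][NH-:9]`, C5 carries one hydrogen and no other substituent, N4 stands between C5 and N9 with a formal positive charge, and N9 carries one hydrogen and a formal negative charge. The second partner, `CC(=O)C1=CC(=O)[CH:6]=[CH:8]C1=O`, is a six-membered ring with two ring carbonyl groups and an acetyl group on one ring carbon. C6 and C8 are the two carbons of the ring double bond that bears no acetyl group, and each carries one hydrogen. Each of them is bonded to a ring carbonyl carbon. The carbonyl carbon next to C8 is attached to the ring carbon with the acetyl group, whereas the carbonyl carbon next to C6 is attached to a ring carbon with one hydrogen. The other ring double bond, the one with the acetyl group, is drawn unchanged across the reaction.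

The product `CC(=O)C1=CC(=O)[C@@H:6]2[CH:5]=[N:4][NH:9][C@@H:8]2C1=O` shows what has happened. C5 is now bonded to C6 and N9 to C8, so C5, N4, N9, C8 and C6 close a new ring fused to the old one. C5-N4, a triple bond in the partner, is drawn as a double bond in the product, and C6-C8 drops to a single bond. The formal charges on N4 and N9 are gone, the hydrogen stays on N9, and C6 and C8 are now stereocentres. At the saddle point the reacting atoms form a ring of five atoms. What remains to ask is how high the barrier of this step stands.

Each number in a solvent rests on single points at the gas-phase geometries, in electronic energy at B3LYP-D3(BJ)/def2-SVP, and is set against the gas phase; the barrier is counted from the complex of the two partners; up to 0.5 kcal/mol counts as about the same. For this step the calculation gives a barrier of 6.8 kcal/mol in the gas phase. Acetonitrile lowers the barrier by 1.1 kcal/mol in the conductor-like model and lowers it by 1.2 kcal/mol in SMD. Toluene lowers the barrier by 0.6 kcal/mol in the conductor-like model and lowers it by 0.6 kcal/mol in SMD. Between the two solvents in the conductor-like model the barrier differs by 0.5 kcal/mol, which counts as about the same. The charges are IAO charges. The labelled atoms are, as drawn, C5, N4 and N9 of the three-atom partner and C6 and C8 of the ring; at them C5-C6 and N9-C8 form, C5-N4 goes from a triple to a double bond, and C6-C8 drops to a single bond. The labelled atoms bear 0.17 e less charge, whatever its sign, at the transition state than at the reactant end of the path. Take 100 steps computed alike whose labelled atoms bear over 0.10 e less charge, signs aside, at the transition state: acetonitrile in the conductor-like model lowers the barrier in 31 of them, leaves it about the same in 36 and raises it in 33; this step is among the 31 with the lower barrier; in SMD acetonitrile lowers this step's barrier.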